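Which bonds have to be made and broken in `[CH3:8][OH:6].COC(=O)c1ccc([C:3](C(F)F)=[O:7])cc1>>[CH2:8]=[O:6].COC(=O)c1ccc([C@H:3](C(F)F)[OH:7])cc1`? Read from the drawing, H8-C3 and H6-O7 form, while H8-C8 and O6-H6 break. H8 passes from C8 to C3, and H6 passes from O6 to O7. C8-O6 rises to a double bond, and C3-O7 drops to a single bond. C3 carries the difluoromethyl group and the ring that bears the ester group. The step drawn here, read from left to right, is an uncatalysed transfer of two hydrogens from an alcohol to a carbonyl group.

What has to be known next? A sceptic wants to know the height of the saddle point, and also where the two sides of the reaction lie. Any answer starts from structures: the saddle point and the minima on both sides were optimised at B3LYP-D3(BJ)/def2-SVP in gas phase, and every other level here is a single point on those geometries. How high is the barrier at the geometry's own level, and how far does the number move when the level changes and the geometries stay? Unless something else is named, an energy here is an electronic energy at B3LYP-D3(BJ)/def2-SVP in the gas phase, and a barrier is counted from the separated molecules.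

The saddle point lies at a barrier in electronic energy above the separated molecules at B3LYP-D3(BJ)/def2-SVP in the gas phase that comes to 21.5 kcal/mol. For the reaction as a whole, the calculation has a reaction energy in electronic energy between the separate, relaxed molecules of the two sides at B3LYP-D3(BJ)/def2-SVP in the gas phase that comes to 3.3 kcal/mol.

What part of this belongs to the dispersion term? Take that term away and keep the basis set, and the calculation arrives at a barrier in electronic energy above the separated molecules at B3LYP/def2-SVP//B3LYP-D3(BJ)/def2-SVP in the gas phase that comes to 26.2 kcal/mol. The two sides of the reaction are then separated by a reaction energy in electronic energy between the separate, relaxed molecules of the two sides at B3LYP/def2-SVP//B3LYP-D3(BJ)/def2-SVP in the gas phase that comes to 4.0 kcal/mol. At B3LYP-D3(BJ)/def2-SVP, in electronic energy, the D3(BJ) dispersion term lowers the barrier, counted from the separated molecules, by 4.7 kcal/mol.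

What remains open is the basis set. Put the dispersion term back and change the basis set alone, and the single points on those geometries give a barrier in electronic energy above the separated molecules at B3LYP-D3(BJ)/def2-TZVP//B3LYP-D3(BJ)/def2-SVP in the gas phase that comes to 27.4 kcal/mol. Across the whole step there stands a reaction energy in electronic energy between the separate, relaxed molecules of the two sides at B3LYP-D3(BJ)/def2-TZVP//B3LYP-D3(BJ)/def2-SVP in the gas phase that comes to 4.5 kcal/mol. How large is that shift, exactly? Here, in electronic energy in the gas phase, the change from B3LYP-D3(BJ)/def2-SVP to B3LYP-D3(BJ)/def2-TZVP//B3LYP-D3(BJ)/def2-SVP raises the barrier, counted from the separated molecules, by 6.0 kcal/mol.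

One question is left: what does a second functional give on that basis set? The answer for the saddle point is a barrier in electronic energy above the separated molecules at PBE0-D3(BJ)/def2-TZVP//B3LYP-D3(BJ)/def2-SVP in the gas phase that comes to 23.8 kcal/mol. The two sides of the reaction now stand at a reaction energy in electronic energy between the separate, relaxed molecules of the two sides at PBE0-D3(BJ)/def2-TZVP//B3LYP-D3(BJ)/def2-SVP in the gas phase that comes to 4.0 kcal/mol. Measured against the geometry's own level, in electronic energy in the gas phase, the change from B3LYP-D3(BJ)/def2-SVP to PBE0-D3(BJ)/def2-TZVP//B3LYP-D3(BJ)/def2-SVP raises the barrier, counted from the separated molecules, by 2.3 kcal/mol.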